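A: Take the starting pair as drawn: `CCCN` and `N=C=C=N`. With labels they read `C[CH2:4][CH2:1]N` and `N=[C:8]=[C:3]=[NH:2]`. In the amine, C1 is the methylene that bears the amino group. C4 is the methylene next to it, which bears the methyl group. The partner is a row of four atoms held by three double bonds: C8 and C3 in the middle, a nitrogen at either tip, N2 on C3. I propose that the opening step lodges the two middle carbons between C1 and C4. In step 1 C1-C8 and C4-C3 form and C1-C4 breaks.

B: So a carbon-carbon single bond of the amine is given up, and each of its carbons takes a carbon of the partner. Which atoms make up the ring at the saddle point?

A: The reacting atoms form a ring of four atoms: C1, C4, C3 and C8. The optimised geometry has C1-C8 at 2.55 Å and C4-C3 at 2.37 Å and C1-C4 at 2.58 Å at the saddle point of step 1.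

B: Lengths are one measure. How is the bonding itself counted?

A: By this convention: charges are IAO charges and bond orders are Wiberg bond orders in the IAO basis, at B3LYP-D3(BJ)/def2-SVP on the data set's geometries. On that scale the two new contacts appear as C1-C8 with a bond order of 0.13 at the saddle point of step 1 and C4-C3 with a bond order of 0.21. The bond given up appears as C1-C4 with a bond order of 0.30.

B: Does that tell us which bond changes before the other?

A: It does not. Each step is three still pictures, and these numbers describe the one in the middle.

B: And the bond between the two middle carbons, drawn double in the reactant?

A: In the product it is drawn single: C3-C8 drops to a single bond. At the saddle point the calculation finds C3-C8 with a bond order of 1.66 at the saddle point of step 1.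

B: Show me the product of the first step.

A: It is `[H]/N=C(CC)/C(CN)=N/[H]`, with labels `[H]/N=[C:8](/[C:3](=[N:2]/[H])[CH2:4]C)[CH2:1]N`. C8 carries the aminomethyl arm, attached by C1. C3 carries the ethyl group, attached by C4. Each of C8 and C3 keeps a double bond to its own nitrogen. C1 and C4 are not bonded to each other in this molecule, and it holds no ring.

B: You are about to carry labels into another entry. What is a label worth there?

A: A fair question, and there is a set reply to it.

One atom, one label, from the first structure to the last: that is our bookkeeping. Among like atoms of a molecule the calculations do not say which one carries a label on.

B: Fine. What do you propose for the second step?

A: In its reactant C1 hangs on C8, and N2 is double-bonded to C3. I propose that the aminomethyl arm changes its carbon and that N2 takes C8 as a further neighbour. In step 2 C1-C3 and C8-N2 form and C1-C8 breaks.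

B: What is the shape of the saddle point this time?

A: The reacting atoms form a ring of four atoms here too: C1, C8, N2 and C3. Its computed geometry shows C1-C8 at 2.40 Å and C1-C3 at 2.04 Å and C8-N2 at 2.36 Å at the saddle point of step 2.

B: Which of the two new bonds has come further in bond order, and what remains of the one given up?

A: The new ones come out as C1-C3 with a bond order of 0.41 and C8-N2 with a bond order of 0.19. The one given up stands as C1-C8 with a bond order of 0.22.

B: N2 takes on a further neighbour. What of its double bond to C3?

A: It is drawn double in the reactant and single in the product: C3-N2 drops to a single bond. The saddle point has C3-N2 with a bond order of 1.52 at the saddle point of step 2.

B: And the product?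

A: It is `[H]/N=C1\NC1(CC)CN`, with labels `[H]/N=[C:8]1/[C:3]([CH2:1]N)([CH2:4]C)[NH:2]1`. This molecule holds a three-membered ring. Its members are C8, C3 and N2. C3 has four single bonds: to C1 of the aminomethyl arm, to C4 of the ethyl group, to N2 and to C8. C8 keeps its double bond to the nitrogen outside the ring.

B: What is the tally over both steps?

A: Here it comes, by the labels.

From the first structure to the last, by the labels: C4-C3, C1-C3 and C8-N2 are there at the end and were not at the start; C1-C4 was there at the start and is not at the end; C1-C8 forms and breaks again on the way.

B: Now the energies. What kind are they, and whose?

A: Three statements belong in front of them.

A barrier counts from the side before its step, each molecule optimised on its own; all energies are electronic energies, without zero-point or thermal corrections, at B3LYP-D3/TZVP in the gas phase. A trained classifier tied each saddle point to its reaction in the RGD1 data set, which reports no path followed from any of them at a DFT level; the energies, at B3LYP-D3/TZVP, are the set's own; bond orders and charges are ours, at B3LYP-D3(BJ)/def2-SVP on its geometries. The data set lists step 2 in the opposite direction: there the side told here as the reactant is listed as the product, and the barrier told here is counted from the data set's own energies of the saddle point and of that side.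

B: And what allows two entries to be laid side by side as one chain of steps?

A: That joining is our own doing.

Each step is an entry of its own in the data set; we have joined them: one entry's product is the next entry's reactant, and its energies in the two entries agree within 0.05 kcal/mol. Whether a molecule would take this road, the numbers do not say. Step by step, in kcal/mol from the starting molecules, a minus sign for below: barrier 65.8, saddle point 65.8, product -49.8; barrier 76.0, saddle point 26.2, product -26.6.

B: Sort that for me.

A: One group of statements is about the barriers and where they stand. The largest barrier, 76.0 kcal/mol, is step 2's, and no rise to a later saddle point is larger: judged by electronic energy, step 2 is the slowest step of this chain. The highest point of this chain, the saddle point of step 1, does not belong to its slowest step: the largest barrier is step 2's. The saddle point of step 2 lies 26.2 kcal/mol above the starting molecules: the product of step 1 lies 49.8 kcal/mol below the starting molecules, and step 2's barrier of 76.0 kcal/mol comes on top of that.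

B: And the other group?

A: It is about the top of this road and its close. No point of this chain lies higher than the saddle point of step 1, 65.8 kcal/mol above the starting molecules. Beyond that, this chain ends 26.6 kcal/mol below the starting molecules.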